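Look at what sits around the reacting atoms in `C[C:7](=[O:8])[C:6](CC#N)=[C:10]=[O:2].CS(=O)(=O)/[N:4]=[CH:5]/C>>CS(=O)(=O)[N:4]1[C:10](=[O:2])[C:6](CC#N)=[C:7](C)[O:8][C@@H:5]1C`. Take the ketene on the left. C6 carries a cyanomethyl group and an acetyl group, and it is double-bonded to C10, which is double-bonded in turn to O2. The acetyl group puts a ketone right next to the ketene: its carbon is C7, with a methyl group on it, and its oxygen is O8.

What stands on the right? An imine. N4 carries a methanesulfonyl group, and C5 carries a hydrogen and a methyl group.

Now go to the product and follow the atoms. Which new bonds do you find? There are two: O8-C5 forms, and C10-N4 forms. So the ketene joins the imine at both ends, with O8 on C5 and C10 on N4. Walk round the product from N4 through C10, C6, C7 and O8 to C5, and the next bond takes you home to N4. That walk traces a six-membered ring.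

What becomes of the double bonds? C5-N4 drops to a single bond, and O8-C7 drops to a single bond too. C6-C10 also drops to a single bond, while C7-C6 rises to a double bond. The one carbon-carbon double bond in the ring therefore stands between C6 and C7. O8 is now a ring oxygen between C5 and C7, and C10 is a ring carbonyl carbon that holds O2 and is bonded to N4 and C6. The cyano group and the methanesulfonyl group come through the step as drawn, and so do both methyl groups.

Energies are electronic, at B3LYP-D3(BJ)/def2-SVP; the barrier is counted from the complex of the two partners; each number in a solvent rests on single points at the gas-phase geometries and is set against the gas phase; 0.5 kcal/mol or less counts as about the same. The calculation gives this step a barrier of 14.6 kcal/mol in the gas phase. The conductor-like model lowers the barrier by 1.0 kcal/mol in acetonitrile and lowers it by 0.5 kcal/mol in toluene: the second counts as about the same as in the gas phase. SMD lowers the barrier by 1.5 kcal/mol in acetonitrile and lowers it by 1.2 kcal/mol in toluene. The two continuum models part most for toluene: SMD gives a barrier 0.7 kcal/mol lower than the conductor-like model. C5 is a stereocentre in the product as drawn, with a hydrogen, a methyl group, O8 and N4 on it. Charges are IAO charges. The labelled atoms are O8 and C7 of the acetyl group, C6, C10 and O2 of the ketene, and N4 and C5 of the imine: at them O8-C5 and C10-N4 form, C7-C6 rises to a double bond, and O8-C7, C6-C10 and C5-N4 each drop to a single bond. The labelled atoms bear about as much charge, whatever its sign, at the transition state as at the reactant end of the path. In every 100 steps computed alike whose labelled atoms bear about as much charge, signs aside, at the transition state, acetonitrile in the conductor-like model lowers the barrier in 46, raises it in 18 and leaves it about the same in 36: this step belongs to the 46 with the lower barrier; in SMD acetonitrile lowers this step's barrier.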